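`CC(=O)[N-:6]/[N+:5](C)=[N:3]/C.C=CC[CH:8]=[CH2:1]>>C=CC[C@@H:8]1[N:3](C)[N:5](C)[N:6](C(C)=O)[CH2:1]1`

`CC(=O)[N-:6]/[N+:5](C)=[N:3]/C.C1CC1[CH:8]=[CH2:1]>>CC(=O)[N:6]1[N:5](C)[N:3](C)[C@@H:8](C2CC2)[CH2:1]1`

One class holds both reactions shown: taken from left to right as drawn, either one is a 1,3-dipolar cycloaddition of an azimine to an alkene.

One group separates the two drawings: C8 of the alkene carries an allyl group in the allyl member and a cyclopropyl group in the cyclopropyl member. On the left-hand side of each reaction stand two molecules. One is the same azimine in both, a three-nitrogen chain: N3 with a methyl group, double-bonded to N5, which has a methyl group and a formal positive charge, and N5 singly bonded to N6, which has an acetyl group and a formal negative charge. The other is the alkene, with C8 double-bonded to the terminal methylene carbon C1. On the right-hand side of each stands one neutral molecule, a saturated five-membered ring of C8, N3, N5, N6 and C1. Two bonds form, N3-C8 and N6-C1. N3-N5 drops to a single bond, C8-C1 drops to a single bond, and the formal charges on N5 and N6 are gone. The changed group stands directly on C8 on both sides, on an atom whose bonds change; in the ring it is the substituent on the carbon bonded to N3 and C1.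

Structures are not part of the comparison: reactants and products are the gas-phase ones in both media; the four reaction energies are electronic energies, computed at B3LYP-D3(BJ)/def2-SVP; right-hand side less left-hand side, taken between the separate, relaxed molecules of the two sides: that is either member's reaction energy; which member has the lower, that is the more negative, reaction energy is said only for differences above 1.0 kcal/mol.

For the reaction energy in the gas phase the calculation returns -44.8 kcal/mol for the allyl member and -48.2 kcal/mol for the cyclopropyl member; the cyclopropyl member's reaction energy is the lower of the two, by 3.4 kcal/mol.

In a conductor-like polarizable continuum model of acetonitrile the reaction energy of the allyl member is -41.6 kcal/mol and that of the cyclopropyl member -42.9 kcal/mol: the cyclopropyl member is lower in reaction energy by 1.3 kcal/mol.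

Run the cyclopropyl member's reaction forwards and the allyl member's backwards, on paper: the energy of that exchange is the cyclopropyl member's reaction energy less the allyl member's.

Putting the conductor-like model of acetonitrile in place of the gas phase shifts the allyl member's reaction energy by +3.2 kcal/mol and the cyclopropyl member's by +5.3 kcal/mol; with its sign, the difference is -3.4 kcal/mol before and -1.3 kcal/mol after the change, 2.1 kcal/mol apart.

Within the class (289 counted pairs from 214 reactions), 1.0 kcal/mol is the median size of a difference's change, 6.1 kcal/mol that of a reaction energy's shift; in eight pairs out of ten the change is 1.7 kcal/mol or less; for the 224 pairs that can be ranked in the gas phase, the ranking in the conductor-like model of acetonitrile is the same in 193, reversed in 1 and too close to call in 30; this pair is part of that count.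

Looking ahead to the next pair of this class, the difference in the gas phase serves as the estimate in the conductor-like model of acetonitrile, to within 1.7 kcal/mol eight times out of ten; the ranking is kept in 193 of 224 ranked pairs; for a single reaction energy the median shift is 6.1 kcal/mol, two times the difference's 1.0 kcal/mol or more; agreement between the two settings is counted; the accuracy of the continuum model is a separate matter.

Carried over unchanged, this pair's difference would be off by 2.1 kcal/mol, outside the 1.7 kcal/mol allowed; the cyclopropyl member stays the lower member, in the gas phase and in the conductor-like model of acetonitrile.

How often such an estimate holds was counted on some computed cases of the class; for further cases it may hold less often.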